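The question is which bonds change when the two ketenes below combine, what the barrier of that step comes to in two kinds of calculation, and what is to be allowed for on a next step of its class.

In `CO[C:2](C)=[C:8]=O`, C2 carries a methoxy group and a methyl group and is double-bonded to C8, the central ketene carbon, which bears the carbonyl oxygen. In `C[C:7](F)=[C:9]=O`, C7 carries a fluorine atom and a methyl group and is double-bonded to C9, the central ketene carbon of this partner, which also bears a carbonyl oxygen. Neither C2 nor C7 carries a hydrogen, and C8 and C9 carry nothing beyond their oxygen atoms. The reaction as drawn is `CO[C:2](C)=[C:8]=O.C[C:7](F)=[C:9]=O>>CO[C@:2]1(C)[C:8](=O)[C@:7](C)(F)[C:9]1=O`. The step drawn here, read from left to right, is a [2+2] cycloaddition of two ketenes to a cyclobutane-1,3-dione.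

Two bonds form, and each joins the substituted end of one ketene to the central carbon of the other. C2-C9 is one new bond and C8-C7 is the other. C2-C8 drops to a single bond, and C7-C9 drops to a single bond. Both carbon-oxygen double bonds stand unchanged in the drawing.

The product holds a new four-membered carbon ring, running C2, C8, C7, C9 and back to C2. C8 and C9 are its two ketone carbons, and they stand opposite each other in the ring. C2 keeps its methoxy and methyl groups, C7 keeps its fluorine atom and methyl group, and both are drawn as stereocentres with a defined configuration.

Counted from the complex of the two partners: electronic energies, gas phase, geometries from B3LYP-D3(BJ)/def2-SVP throughout. The two molecules first bind to a complex that lies 4.3 kcal/mol below them at M06-2X/def2-TZVP; from the separated molecules the saddle point stands at 1.9 kcal/mol: the barriers here count from the complex, where the climb starts. Between M06-2X/def2-TZVP and ωB97M-V/def2-TZVP this step's barrier moves by +0.7 kcal/mol: from 6.2 kcal/mol to 6.9 kcal/mol. That move has a median of -0.3 kcal/mol in its class (102 steps computed alike) and runs from -1.0 kcal/mol to +0.4 kcal/mol in eight of ten: this step lies over the upper end of that span. Between M06-2X/def2-TZVP and ωB97M-V/def2-TZVP the class's median move is small, -0.3 kcal/mol: on a next step of this class computed alike it is the allowance that counts: 0.7 kcal/mol around the barrier at M06-2X/def2-TZVP with the median added, as in eight of ten or more of these steps. This step's own sum, 5.9 kcal/mol, misses its barrier at ωB97M-V/def2-TZVP by 1.0 kcal/mol: more than the allowance; with nothing added the two barriers lie 0.7 kcal/mol apart; this step is itself among the 102 steps counted.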